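`Fc1cccc(C2([S@@H+:4][SiH2-:2])CC2)c1>>Fc1cccc(C2([S:4][SiH3:2])CC2)c1`

`CC(C)(C)C1([S@@H+:4][SiH2-:2])CC1>>CC(C)(C)C1([S:4][SiH3:2])CC1`

One class holds both reactions shown: taken from left to right as drawn, either one is a shift of a hydrogen from sulfur to silicon in the Lewis adduct of a silylene with a single thiol molecule, the second half of the insertion into the S-H bond, computed in the gas phase.

One group is swapped between the two reactions: the 3-fluorophenyl member carries a benzene ring with fluorine meta to its point of attachment, and the tert-butyl member carries a quaternary carbon with three methyl groups. Left-hand side of both: S4 bears H4 and a formal plus charge, and is bonded to Si2 and to a carbon of a three-membered ring; Si2 bears a formal minus charge and two further hydrogens. Right-hand side of both: S4 and Si2 have no formal charge, S4 has no hydrogen, and Si2 bears three hydrogens, one of them the former H4. Bond ledger, once for both: Si2-H4 forms, and the left-hand side lacks it; S4-H4 breaks, and the right-hand side lacks it. Location of the swapped group, the same on both sides: it is bonded to the ring carbon that bears S4. It stands on none of the atoms Si2, H4 or S4. One carbon lies between the group and S4, and two atoms lie between the group and Si2.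

A reaction energy is, for both members, the difference between the reactant and the product, each at its lowest located minimum, left-hand side subtracted from right-hand side; reaction energies are ranked with their signs, the more negative being the lower, and not ranked at 1.0 kcal/mol or less apart; structures are not part of the comparison: reactants and products are those of B3LYP-D3(BJ)/def2-SVP, and so are the harmonic frequencies; only the kind of energy changes; level and medium stay B3LYP-D3(BJ)/def2-SVP and the gas phase; the conditions behind a free energy are an ideal gas at 1 atm for each molecule, and 298.15 K.

The reaction energies in electronic energy are -44.4 kcal/mol (the 3-fluorophenyl member) and -42.0 kcal/mol (the tert-butyl member): the 3-fluorophenyl member is lower in reaction energy by 2.4 kcal/mol.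

The 3-fluorophenyl member has a reaction energy of -43.6 kcal/mol in free energy, the tert-butyl member one of -41.3 kcal/mol; the difference comes to 2.3 kcal/mol, and the lower value belongs to the 3-fluorophenyl member.

On paper, the tert-butyl member's reaction forwards and the 3-fluorophenyl member's backwards add up to an exchange, whose energy is the tert-butyl member's reaction energy less the 3-fluorophenyl member's.

As the kind of energy changes, the 3-fluorophenyl member's reaction energy shifts by +0.8 kcal/mol, the tert-butyl member's by +0.7 kcal/mol: the difference goes from +2.4 kcal/mol to +2.3 kcal/mol, a change of 0.1 kcal/mol.

From 117 reactions of this class 123 pairs were formed and counted: signs aside, the median is 1.2 kcal/mol for a reaction energy's shift and 0.6 kcal/mol for a difference's change, and 1.3 kcal/mol bounds the change in eight pairs out of ten; for the 60 pairs that can be ranked in electronic energy, the ranking in free energy is the same in 30, reversed in none and too close to call in 30; this pair is one of the pairs counted for the class.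

For a pair of the class that was not counted, take the difference in free energy to be its value in electronic energy: within 1.3 kcal/mol of that value eight times out of ten; the ranking is kept in 30 of 60 ranked pairs; single reaction energies are shifted at least twice as much, 1.2 kcal/mol against 0.6 kcal/mol in the median; the counts compare one setting with the other and give no verdict on the harmonic treatment.

For this pair the rule is off by 0.1 kcal/mol, a miss within the 1.3 kcal/mol that covers eight pairs in ten; and the 3-fluorophenyl member keeps the lower reaction energy from electronic energy to free energy.

How often such an estimate holds was counted on some computed cases of the class; for further cases it may hold less often.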